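`CC[N:6]=[N+:2]=[N-:5].FC(F)(F)OC[C:3]#[CH:8]>>CC[n:6]1[n:2][n:5][c:3](COC(F)(F)F)[cH:8]1`

`CC[N:6]=[N+:2]=[N-:5].c1cncc(C[C:3]#[CH:8])c1>>CC[n:6]1[n:2][n:5][c:3](Cc2cccnc2)[cH:8]1`

Each of the two reactions drawn here, read from left to right, is a 1,3-dipolar cycloaddition of an azide to an alkyne.

The single change between the two structures is the group on the methylene carbon attached to C3: a trifluoromethoxy group, linked through its oxygen, in the trifluoromethoxy member, and a 3-pyridyl ring in the 3-pyridyl member. The azide is the same in both members: ethyl azide, a chain of three nitrogens with the ethyl group on N6, a formal positive charge on the central N2 and a formal negative charge on the terminal N5. The partner in each member is a terminal alkyne: C8 carries hydrogen, C3 carries the methylene carbon, and a triple bond joins C8 and C3. Two bonds form in both reactions, N6-C8 and N5-C3, and no bond breaks. These two bonds close a five-membered ring of N6, N2, N5, C3 and C8, in which N6-N2, N2-N5 and C8-C3 are ring bonds. The changed group stands on no reacting atom: the methylene carbon lies between it and C3, which gains a bond. Each product is a triazole with the ethyl group on N6, hydrogen on C8, and on C3 the methylene carbon with the changed group.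

For either member a barrier is the height above the separated molecules; two barriers that lie 1.0 kcal/mol or less apart count as too close to call; the energies at both levels rest on the geometries optimised at B3LYP-D3(BJ)/def2-SVP; the numbers compared are electronic energies in the gas phase. The barriers at B3LYP-D3(BJ)/def2-SVP are 11.1 kcal/mol for the trifluoromethoxy member and 14.1 kcal/mol for the 3-pyridyl member, a gap of 3.0 kcal/mol with the trifluoromethoxy member as the lower. At B3LYP-D3(BJ)/def2-TZVP the calculation gives 14.8 kcal/mol for the trifluoromethoxy member and 17.7 kcal/mol for the 3-pyridyl member; the trifluoromethoxy member's is the lower by 2.9 kcal/mol. From B3LYP-D3(BJ)/def2-SVP to B3LYP-D3(BJ)/def2-TZVP the trifluoromethoxy member's barrier moves by +3.7 kcal/mol and the 3-pyridyl member's by +3.6 kcal/mol; the gap between the two, counted as the 3-pyridyl member's barrier less the trifluoromethoxy member's, changes from +3.0 kcal/mol to +2.9 kcal/mol, by 0.1 kcal/mol. With 697 pairs of 504 reactions of this class counted, a single barrier moves by a median of 3.9 kcal/mol, the gap of a pair by a median of 0.3 kcal/mol, signs left aside; eight of ten gaps stay within 0.7 kcal/mol; taken over the 370 pairs whose gap is called at B3LYP-D3(BJ)/def2-SVP: the same order at B3LYP-D3(BJ)/def2-TZVP in 296, the other order in 1, too close to call in 73; this pair is one of those counted. As for a further pair of this class, carry the gap over from B3LYP-D3(BJ)/def2-SVP to B3LYP-D3(BJ)/def2-TZVP unchanged and allow 0.7 kcal/mol, which covers eight cases of ten; a single barrier is another matter: its median move, 3.9 kcal/mol, is at least twice the gap's, 0.3 kcal/mol; these numbers leave aside how near either level comes to the truth. The gap of this pair moves by 0.1 kcal/mol, which lies within the 0.7 kcal/mol that covers eight cases of ten; the trifluoromethoxy member has the lower barrier at B3LYP-D3(BJ)/def2-SVP and at B3LYP-D3(BJ)/def2-TZVP alike: the order holds.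

How often such an estimate holds was counted on some computed cases of the class; for further cases it may hold less often.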